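The forecaster was given the drawn structures, the bonds that change, the level and the medium, and it was given no number of the calculation. The step as drawn is `C=[C:3](C)[N:1]=[C:9]=[O:5]>>C=[C:3](C)[O:5][C:9]#[N:1]`. On the left, C3 carries a methyl group and a methylene end and is bonded to N1. N1 is doubly bonded to C9, and C9 is doubly bonded to O5. On the right, C3 is bonded to O5, and C9 is triply bonded to N1. C3 changes its partner: C3-O5 forms, C3-N1 breaks, N1-C9 rises to a triple bond and C9-O5 drops to a single bond.

What should such a shift cost? The forecaster judged a shift through four centres to be costly by nature. It reasoned that C3 would have to slide across the nitrogen-carbon-oxygen unit. It pictured C3 loosely attached to both N1 and O5 on the way. It thought the unit would have to bend sharply to bring its two ends within reach, and it thought this bending would add to the cost. It reasoned that the bond to N1 would have to be partly broken before the bond to O5 could form. It expected the new bond to be poorly aligned with the orbital left on C3. It also expected the methyl group and the double bond on C3 to offer only slight relief.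

Where should the transition state lie? The forecaster reasoned that the right-hand side should lie above the left-hand side. It argued that the left-hand side would keep the strong carbon-oxygen double bond and avoid the weaker oxygen-carbon single bond. It reasoned that a clearly uphill step would push the transition state toward the product side. The forecaster expected a late transition state. C3-N1 should by then be stretched past bonding distance, and C3-O5 should be far along in forming. The forecaster guessed a figure for the barrier and for each of these two lengths.

Now to the calculation. Energies are given in electronic energy at ωB97M-V/def2-TZVP//B3LYP-D3(BJ)/def2-SVP in the gas phase, unless something else is named, and a barrier is counted from the minimum at the reactant end of the path. The two ends of the path stand apart with a reaction energy in electronic energy between the minima at the two ends of the path at ωB97M-V/def2-TZVP//B3LYP-D3(BJ)/def2-SVP in the gas phase that comes to 29.1 kcal/mol. In the calculation, the reacting atoms at the saddle point form a ring of four atoms.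

How high is that saddle point? On the geometries optimised at B3LYP-D3(BJ)/def2-SVP, the saddle point's and those of the minima on both sides, the barrier in electronic energy above the minimum at the reactant end of the path in the gas phase comes to 96.3 kcal/mol at B3LYP-D3(BJ)/def2-SVP, 92.3 kcal/mol at M06-2X/def2-TZVP and 90.4 kcal/mol at ωB97M-V/def2-TZVP. The blind forecast of 52.0 kcal/mol for the barrier in electronic energy above the minimum at the reactant end of the path at ωB97M-V/def2-TZVP//B3LYP-D3(BJ)/def2-SVP in the gas phase was 38.4 kcal/mol too low.

And the distances? The bond to nitrogen passes from C3-N1 at 1.40 Å at the reactant end of the path to C3-N1 at 2.43 Å at the transition state. The forecast of 1.98 Å for C3-N1 was 0.45 Å too short. The bond to oxygen comes next, with C3-O5 at 1.42 Å at the product end of the path set against C3-O5 at 2.10 Å at the transition state. The forecast of 1.88 Å for C3-O5 was 0.22 Å too short.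

What do the bonds themselves look like at the top of the path? The bond orders are of Wiberg's kind, in the IAO basis and the charges are IAO charges, at B3LYP-D3(BJ)/def2-SVP. The two bonds at C3 show C3-O5 with a bond order of 0.20 at the transition state and C3-N1 with a bond order of 0.12. The two bonds at C9 show N1-C9 with a bond order of 2.24 and C9-O5 with a bond order of 1.36.

Which charges go with this? Carbon runs from 0.13 e on C3 at the reactant end of the path to 0.31 e on C3 at the transition state. Nitrogen runs from -0.28 e on N1 at the reactant end of the path to -0.41 e on N1 at the transition state. Oxygen runs from -0.35 e on O5 at the reactant end of the path to -0.45 e on O5 at the transition state.

How far has each bond come? C3-O5 has made 21% of its change in bond order, and C3-N1 has made 91% of its change in bond order. The two forming and breaking bonds have made 56% of their change in bond order on average, with a synchronicity of 0.37 at the transition state. At the transition state, C3-O5 is less advanced than C3-N1.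

And where on the path does the saddle point stand? The blind forecast that the transition state would be late does not hold: the saddle point is central.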